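What barrier does the step `C1C[C:4](=[CH2:6])[C:1]1=[CH2:5].c1cc(C[CH:7]=[O:8])co1>>c1cc(C[C@H:7]2[CH2:5][C:1]3=[C:4](CC3)[CH2:6][O:8]2)co1` face, and what does its transition state look like?

At first sight the forecaster reasoned that the four-membered ring would hold the methylene ends C5 and C6 locked in the reactive arrangement, so no conformational cost should be paid. Let us set the structures out before following that thought any further.

As drawn, from left to right, this step is a hetero-Diels-Alder reaction of a diene with a heterodienophile.

Partner A is `[CH2:5]=[C:1]1CC[C:4]1=[CH2:6]`, which bears C1, C4, C5 and C6, and partner B is `[O:8]=[CH:7]Cc1ccoc1`, which bears C7 and O8.

C5 and C6 are the two methylene ends on the four-membered ring. C7 is the aldehyde carbon, and a methylene group links it to the furan ring. Two bonds form, C5-C7 and C6-O8, and they close a six-membered ring. In the same step C1-C4 rises to a double bond, and C5-C1, C4-C6 and C7-O8 each drop to a single bond.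

Now back to the forecaster, who had only these drawings to go on. The forecaster reasoned that a plain aldehyde with no activating group would be a poor partner and that the step would be slow. It reasoned that joining two molecules into one would cost entropy, so this cost should add to a free-energy barrier counted from the separated molecules.

For the geometry, the forecaster reasoned that the aldehyde carbon C7 would be the electrophilic end and that C5 would donate into it. It expected the oxygen end to stay looser, so C6-O8 should be the longer contact at the transition state. The forecaster concluded that one bond well on and the other still loose should make the transition state central overall.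

Now to the calculation. Here the level is ωB97M-V/def2-TZVP//B3LYP-D3(BJ)/def2-SVP in the gas phase, energies are told in free energy (harmonic, 1 atm) and a barrier is measured from the separated molecules, save where something else is named.

Begin with the frontier orbitals of the two molecules. Partner A has the HOMO of partner A at -6.2 eV at B3LYP-D3(BJ)/def2-SVP and the LUMO of partner A at -1.1 eV at B3LYP-D3(BJ)/def2-SVP. Partner B has the HOMO of partner B at -6.3 eV at B3LYP-D3(BJ)/def2-SVP and the LUMO of partner B at -0.9 eV at B3LYP-D3(BJ)/def2-SVP. Pairing these across the two partners, the gap from the HOMO of partner A to the LUMO of partner B at B3LYP-D3(BJ)/def2-SVP, 5.4 eV, and the gap from the HOMO of partner B to the LUMO of partner A at B3LYP-D3(BJ)/def2-SVP, 5.2 eV, are about the same.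

Next comes the price of bringing the partners into shape, where the electronic distortion energy of partner A at B3LYP-D3(BJ)/def2-SVP in the gas phase, 26.2 kcal/mol, is larger than that of partner B, 18.8 kcal/mol. Against this distortion stands an electronic interaction energy of -25.3 kcal/mol between the two distorted partners at the transition state at B3LYP-D3(BJ)/def2-SVP in the gas phase.

The first number for the climb itself is a barrier of 19.6 kcal/mol at B3LYP-D3(BJ)/def2-SVP in the gas phase, in electronic energy, above the separated molecules. The number your question asks for is a barrier of 40.4 kcal/mol at ωB97M-V/def2-TZVP//B3LYP-D3(BJ)/def2-SVP in the gas phase, in free energy (harmonic, 1 atm), above the separated molecules. The blind forecast of 31.0 kcal/mol for the barrier in free energy (harmonic, 1 atm) above the separated molecules at ωB97M-V/def2-TZVP//B3LYP-D3(BJ)/def2-SVP in the gas phase turned out 9.4 kcal/mol too low.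

The far side of the step lies at a -5.0 kcal/mol reaction energy at ωB97M-V/def2-TZVP//B3LYP-D3(BJ)/def2-SVP in the gas phase, in free energy (harmonic, 1 atm), between the separate, relaxed molecules of the two sides.

Let us turn to the optimised geometry, beginning with the new carbon-carbon bond. The structure has a C5-C7 distance of 1.98 Å at the transition state, set beside a C5-C7 distance of 1.55 Å at the product end of the path. The blind forecast of 2.03 Å for C5-C7 at the transition state turned out 0.05 Å too long, which counts as a hit.

The new carbon-oxygen bond comes next, with a C6-O8 distance of 2.05 Å and then a C6-O8 distance of 1.42 Å at the product end of the path. The blind forecast of 2.35 Å for C6-O8 at the transition state turned out 0.30 Å too long.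

Your second question still needs the electronic picture of the saddle point. Charges are IAO charges and bond orders are Wiberg bond orders in the IAO basis, at B3LYP-D3(BJ)/def2-SVP. The path has a single stage. The two new bonds appear as C5-C7 with a bond order of 0.52 at the transition state and C6-O8 with a bond order of 0.35. The bonds of the old diene stand as C1-C4 with a bond order of 1.35, C5-C1 with a bond order of 1.37 and C4-C6 with a bond order of 1.47. The aldehyde contributes C7-O8 with a bond order of 1.41. Between the molecules, partner A has given up 0.24 e of charge at the transition state, and partner B has taken up 0.24 e of charge at the transition state.

Bond by bond, C5-C7 has made 52% of its change in bond order at the transition state, and C6-O8 has made 36% of its change in bond order. On average the two forming bonds stand at 44% of their change in bond order. The blind forecast that the transition state would be central holds: this is a central transition state.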